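Every bond stays in place on both sides of this step, and one drawing serves for the start and the end: `O=C1Nc2ccccc2/C1=C\c1c2ccc[cH:8][n:4]2[c:1](-[c:7]2[cH:5]ccc[c:6]2[F:2])[n:3]1`. Behind both geometries and energies stands a neural network potential, OrbMol v2. Reading the drawing from the left, a lactam ring fused to a benzene ring carries a vinyl link, and that link runs to a fused pair of aromatic rings. On that pair, the carbon C1 sits between N3 and N4 and holds a fluorinated benzene ring through a single bond. That bond, C7-C1, is the moving part. No bond forms or breaks: this is a rotation about the bond that joins two aromatic rings, by way of the flat form. The lactam end and its vinyl link sit well away from the axis, and the notes can leave them aside for now. Of the four atoms beside the axis, N4 belongs to a fused ring, N3 is bare, C6 bears a fluorine and C5 bears a hydrogen. Two other labels matter here: H8 sits on the ring carbon bonded to N4, and F2 is the fluorine itself.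

The drawing leaves several things open. Which atoms meet as the rings come into line? How far apart do the ring planes sit at rest? How tight do the contacts get on each flank, and does the frame give way? What does the passage cost?

In the flat form C6 lines up with N3, and C5 with N4. The angle between the two ring planes reads 0° at the transition state, against about 50° at the start and about 50° at the end. At the transition state the torsion C6-C7-C1-N4 comes to 180°. Now for the contacts on each flank. Where C6 passes N3, F2···N3 closes to 2.62 Å in the transition structure. Where C5 passes N4, H5···H8 closes to 1.67 Å at the saddle. Two further readings cover the frame around the axis. The angle C6-C7-C1 stays at 121° throughout. C7-C1 is 1.47 Å at the start, 1.48 Å at the saddle and 1.47 Å at the end.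

Next, a note on the numbers behind these notes. The potential approximates ωB97M-V with def2-TZVPD. That leaves the energies to read. Values are gas-phase electronic energy, counted from the starting minimum. The end lies at 0.0 kcal/mol against the start, which counts as level. Getting from the start to the saddle point takes a barrier of 7.3 kcal/mol. The path was traced from one starting conformer. A full turn of the fluorinated ring holds a second alignment as well. Only this passage was computed, not the one that brings C6 past N4.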